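Which bonds have to be made, and which have to change, in `FC(F)[C:1]#[N+:6][S-:8].COC[C:5](c1ncco1)=[O:9]>>COC[C@@:5]1(c2ncco2)[S:8][N:6]=[C:1](C(F)F)[O:9]1`? C1-O9 and S8-C5 are the two that form. Nothing is cut outright. O9-C5 drops to a single bond, and C1-N6 is drawn triple on the left and double on the right.

What are the two molecules? On one side stands the nitrile sulfide `FC(F)[C:1]#[N+:6][S-:8]`, a three-atom unit C1, N6, S8 with a formal plus charge on N6 and a formal minus charge on S8. On the other stands the ketone `COC[C:5](=[O:9])c1ncco1`, with its carbonyl group between C5 and O9. The product is `COC[C@]1(c2ncco2)OC(C(F)F)=NS1`, which holds a new five-membered ring. As drawn, from left to right, this step is a 1,3-dipolar cycloaddition of a nitrile sulfide to a carbonyl group.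

Now walk round that ring. Start at C5 and you pass S8, N6, C1 and O9, and from O9 you are back at C5. The formal charges of the left side are gone in the product.

What does each reacting atom carry? C1 bears a difluoromethyl group, whose carbon holds two fluorines and one hydrogen, and that group stays on C1 from start to end. On the left, C1 has N6 and that carbon as its neighbours. On the right, O9 joins them as a third neighbour.

And C5? It bears two groups. One is a methoxymethyl group, attached through its methylene carbon. The other is an oxazole ring, attached through the ring carbon that stands between the ring nitrogen and the ring oxygen. So that ring carbon sits directly next to C5. In the ketone, C5 has three neighbours: O9, the methylene carbon and the oxazole carbon. In the product S8 is the fourth, and C5 is drawn with a defined configuration.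

What about the remaining atoms? N6 bears no substituent: its neighbours are C1 and S8 on both sides of the arrow. S8 has N6 alone in the nitrile sulfide, and N6 and C5 in the product. O9 has C5 alone in the ketone, and C5 and C1 in the product.

Counted from the complex of the two partners, the energies are electronic, at B3LYP-D3(BJ)/def2-SVP in the gas phase; how far a bond has come is measured by the share made of its change in Wiberg bond order from end to end of the path. 10.9 kcal/mol up to the saddle point, -23.6 kcal/mol from end to end of the path. The saddle point in numbers: C1-O9 1.96 Å (bond order 0.30) and S8-C5 2.61 Å (bond order 0.30). There the two forming bonds have come 31% of their way on the mean; in its class, 56 steps computed alike, the median is 32% and eight of ten lie between 29% and 34%: this step lies inside that span. These steps split at their median reaction energy, -23.5 kcal/mol: the more downhill half has its saddle points at a median of 31%, the other half at 32%: within a point of each other: in this class the two halves do not part; this step is of the more downhill half. Its class beside two others computed alike, in the order of their median reaction energies; each gives that median and the median of how far the bonds have come at the saddle points: a gas-phase insertion of a singlet carbene into the O-H bond of a single alcohol molecule, 84 steps: -62.1 kcal/mol, 50%; this step's class, 56 steps: -23.5 kcal/mol, 32%; a selenoxide syn elimination, 73 steps: -6.7 kcal/mol, 46%. Within 3 points of the median of this step's class: there lie eight of ten or more of its steps, and so much a next step of the class has to allow for. For steps of this kind the more reliable ωB97M-V/def2-TZVP puts the reaction energy about 13 kcal/mol lower than B3LYP-D3(BJ)/def2-SVP does, which would make it about -37 kcal/mol for this step. At ωB97M-V/def2-TZVP the median reaction energy for this step's class would be about -36 kcal/mol in place of -23.5 kcal/mol.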